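`CO[C:8]1=[CH:9][C@@H:10]2[O:4][C:1](=O)[C@@:11]1(C(F)(F)F)[CH:5]=[CH:6]2`

Two bonds have to break, C11-C1 and C10-O4, and none has to form, in the step we have on the board: `CO[C:8]1=[CH:9][C@@H:10]2[O:4][C:1](=O)[C@@:11]1(C(F)(F)F)[CH:5]=[CH:6]2>>O=[C:1]=[O:4].CO[c:8]1[c:11](C(F)(F)F)[cH:5][cH:6][cH:10][cH:9]1`. The step drawn here, read from left to right, is a retro-Diels-Alder loss of carbon dioxide from the bicyclic adduct of a 2-pyrone and an alkyne.

Let us read the reactant slowly. C10 and C11 are the two bridgeheads, and three bridges of two atoms each join them: C5 and C6, C8 and C9, C1 and O4. C5 and C6 share a double bond, as do C8 and C9. C8 carries the methoxy group, C11 carries the trifluoromethyl group, and C1 carries the carbonyl oxygen. O4 stands between C1 and C10.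

On the right of the arrow, C1 and O4 leave as `O=[C:1]=[O:4]`, and O4-C1 rises to a double bond. C5, C6, C8, C9, C10 and C11 make up the ring of `CO[c:8]1[cH:9][cH:10][cH:6][cH:5][c:11]1C(F)(F)F`, with the methoxy group and the trifluoromethyl group on neighbouring ring atoms. C10 keeps its bonds to C6 and C9, and C11 keeps its bonds to C5 and C8, each with one partner gone. The methoxy group on C8 and the trifluoromethyl group on C11 stay attached in reactant and product alike. The hydrogens on C5, C6, C9 and C10 stay where they are too.

We want to watch the two breaking bonds by length and by bond order, and for that reading the bond orders are of Wiberg's kind, in the IAO basis and the charges are IAO charges. We also want the energy along the way, and unless something else is named, an energy here is an electronic energy at B3LYP-D3(BJ)/def2-SVP in the gas phase, and a barrier is counted from the minimum at the reactant end of the path.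

Let us look at C11-C1 and C10-O4 on the climb: 1% into the stretch of the path in which the bonds change, the electronic energy at B3LYP-D3(BJ)/def2-SVP in the gas phase stands at 2.9 kcal/mol above the minimum at the reactant end of the path; C11-C1 is 1.60 Å long (bond order 0.85), C10-O4 is 1.57 Å long (0.81). Where does the transition state lie? The transition state comes at 34% of the stretch of the path in which the bonds change. Judged by how far the bond changes have come at the transition state, 38% on average (under 40% early, over 60% late), the transition state is early; the per cent of the stretch says where it lies on the way, which is another measure. At that saddle point we read C11-C1 and C10-O4 again: 34% into the stretch of the path in which the bonds change, the electronic energy at B3LYP-D3(BJ)/def2-SVP in the gas phase stands at 12.8 kcal/mol above the minimum at the reactant end of the path; C11-C1 is 1.77 Å long (bond order 0.64), C10-O4 is 1.92 Å long (0.44). The climb to that point comes out as a barrier of 12.8 kcal/mol in electronic energy above the minimum at the reactant end of the path at B3LYP-D3(BJ)/def2-SVP in the gas phase. Right beside it we write a barrier of 17.6 kcal/mol in electronic energy above the minimum at the reactant end of the path at ωB97M-V/def2-TZVP//B3LYP-D3(BJ)/def2-SVP in the gas phase.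

Do C11-C1 and C10-O4 change together or one after the other? Along the path C11-C1 lags behind C10-O4. How far along does each of the two reach its midpoint? C10-O4 is half changed at 34% of the stretch of the path in which the bonds change, and C11-C1 is half changed at 51% of that stretch. The path runs in one stage.

Now, the point at 34% of the stretch of the path in which the bonds change is not the path's end: its energy stands 67.9 kcal/mol above the minimum at the product end of the path. The step has a reaction energy in electronic energy between the minima at the two ends of the path at B3LYP-D3(BJ)/def2-SVP in the gas phase that comes to -55.1 kcal/mol.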